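`CCC[C:1]1=[C:3](OC)[CH2:5][S:7](=O)(=O)[CH2:9]1`

In the reactant a propyl group sits on C1 and a methoxy group on C3, the two carbons joined by the double bond, and each of them has a methylene neighbour: C9 beside C1 and C5 beside C3. Both methylene carbons are bonded to S7, which carries two oxo oxygens and closes a five-membered ring. The step as drawn is `CCC[C:1]1=[C:3](OC)[CH2:5][S:7](=O)(=O)[CH2:9]1>>CCC[C:1]([C:3](OC)=[CH2:5])=[CH2:9].O=[S:7]=O`. As drawn, from left to right, this step is a cheletropic loss of sulfur dioxide from a 3-sulfolene to a diene. The reactant and both products are neutral, with no formal charge on any atom, and one reactant molecule gives two product molecules. S7 holds the only two bonds that break, C5-S7 and C9-S7. The drawing shows no new bond between atoms that were unbonded in the reactant. C3-C1 drops to a single bond, C5-C3 rises to a double bond, and C1-C9 rises to a double bond. The new organic molecule is an open-chain diene: C3 now bears the methoxy group and the terminal methylene C5, and C1 bears the propyl group and the terminal methylene C9. S7 and its two oxygens form sulfur dioxide, bonded to no carbon. B3LYP-D3(BJ)/def2-SVP for energies, geometries and harmonic frequencies alike, an ideal gas at 298.15 K and 1 atm; in this class one molecule passes through the saddle point, and barriers count from the reactant at its lowest located minimum. From electronic to Gibbs free energy a barrier adds three changes: zero-point energy, thermal enthalpy, and entropy times minus the temperature. This step's barrier: 17.6 kcal/mol in electronic energy, 15.3 kcal/mol in free energy; the correction is -2.3 kcal/mol. A lone molecule gives up neither its translation nor much of its rotation on the way up, so the entropy term stays small: -0.7 kcal/mol. -2.6 kcal/mol is the median correction over 488 of the class's steps, and -3.3 kcal/mol to -1.8 kcal/mol holds four in five of them; the step told here lies inside that range. With only the electronic barrier of a further step in hand: take off 2.6 kcal/mol, keep 0.8 kcal/mol as margin; at least four of five counted steps lay inside. Tried on this step: 17.6 kcal/mol with 2.6 kcal/mol taken off comes to 15.0 kcal/mol; the calculation gives 15.3 kcal/mol: 0.3 kcal/mol off, inside the margin. On the same geometries the more reliable ωB97M-V/def2-TZVP gives this step an electronic barrier of 30.8 kcal/mol.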